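The anion `CC(C)[CH2:5][C:4](=O)[N-:2][Br:7]` has two partners on its nitrogen N2: the bromine Br7 and the carbonyl carbon C4. N2 bears the formal negative charge. C4 holds a doubly bonded oxygen, and its remaining bond goes to the methylene carbon C5. C5 in turn carries an isopropyl group, drawn alike on both sides. The step as drawn is `CC(C)[CH2:5][C:4](=O)[N-:2][Br:7]>>CC(C)[CH2:5][N:2]=[C:4]=O.[Br-:7]`.

As drawn, from left to right, this step is a Hofmann rearrangement of an N-haloamide anion to an isocyanate and a halide ion.

Comparing the two sides, C5 keeps its two hydrogens and the isopropyl group, and its partner changes from C4 to N2, so C5-N2 forms and C5-C4 breaks. N2-Br7 breaks too, and Br7 leaves as the bromide ion `[Br-]`, which holds the negative charge on the right side. C4-N2 rises to a double bond in the drawn product `CC(C)[CH2:5][N:2]=[C:4]=O`, where C4 stands between N2 and the oxygen, with a double bond to each.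

Before any number, the conventions. Here, energies are given in electronic energy at B3LYP-D3(BJ)/ma-def2-SVP (with p functions on hydrogen) in a conductor-like polarizable continuum model of water, unless something else is named, and a barrier is counted from the minimum at the reactant end of the path; the geometries were optimised in that medium too. Likewise, bond orders are Wiberg bond orders in the IAO basis. Where do C5, N2 and Br7 stand at the opening of the stretch in which the bonds change?

2% into the stretch of the path in which the bonds change, the electronic energy at B3LYP-D3(BJ)/ma-def2-SVP (with p functions on hydrogen) in a conductor-like polarizable continuum model of water stands at 5.4 kcal/mol above the minimum at the reactant end of the path; C5-N2 is 2.34 Å long (bond order 0.04), C5-C4 is 1.57 Å long (0.89), N2-Br7 is 2.16 Å long (0.82).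

The path runs in one stage. Where on that path does the transition state lie?

The transition state lies at 42% of the stretch of the path in which the bonds change. The three forming and breaking bonds have made 46% of their change in bond order at the transition state, on average: by that measure (under 40% early, over 60% late) it is central; where it lies on the way, in per cent of the stretch, is another measure.

How high does the energy stand at the transition state?

The calculation gives a 15.4 kcal/mol barrier in electronic energy above the minimum at the reactant end of the path at B3LYP-D3(BJ)/ma-def2-SVP (with p functions on hydrogen) in a conductor-like polarizable continuum model of water. Beside it stands an 18.2 kcal/mol barrier in electronic energy above the minimum at the reactant end of the path at ωB97M-V/def2-TZVP//B3LYP-D3(BJ)/ma-def2-SVP (with p functions on hydrogen) in a conductor-like polarizable continuum model of water.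

Do the bonds change together, or one after the other?

Along the path C5-N2 lags behind N2-Br7. Where does each of the three bonds reach the middle of its change?

N2-Br7 is half changed at 34% of the stretch of the path in which the bonds change; C5-C4 is half changed at 47% of that stretch; C5-N2 is half changed at 57% of that stretch.

And how does N2-Br7 stand against the other two at the transition state?

At the transition state, C5-N2 is less advanced than N2-Br7, and N2-Br7 is further along than C5-C4 at the transition state.

In the middle of the stretch, what do C5-N2, C5-C4 and N2-Br7 look like?

50% into the stretch of the path in which the bonds change, the electronic energy at B3LYP-D3(BJ)/ma-def2-SVP (with p functions on hydrogen) in a conductor-like polarizable continuum model of water stands at 13.8 kcal/mol above the minimum at the reactant end of the path; C5-N2 is 2.00 Å long (bond order 0.40), C5-C4 is 1.81 Å long (0.43), N2-Br7 is 2.71 Å long (0.14).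

At the close of the stretch, the atoms to look at are again C5, N2 and Br7, with C4 beside them.

98% into that stretch the energy stands at -24.2 kcal/mol; C5-N2 is 1.51 Å long (bond order 0.88), C5-C4 is 2.16 Å long (0.05), N2-Br7 is 3.19 Å long (0.01). The point at 98% of that stretch is not the path's end: its energy stands 19.1 kcal/mol above the minimum at the product end of the path. The step has a reaction energy of -43.3 kcal/mol in electronic energy between the minima at the two ends of the path at B3LYP-D3(BJ)/ma-def2-SVP (with p functions on hydrogen) in a conductor-like polarizable continuum model of water.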